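What can be read off the drawing before any number is known? The reactant is `CC=C=CC(C)C(N)=O`, with labels `C[CH:8]=[C:6]=[CH:1][CH:9](C)[C:3](N)=O`. C8 is one end of an allene; it bears a methyl group and the hydrogen H8. C6 is the central allene carbon and C1 the other end. C1 is joined to C9, which bears a methyl group and the amide carbon C3. C3 in turn bears the oxygen and the amino group. The products are the enyne `C[C:8]#[C:6]/[CH:1]=[CH:9]/C` and formamide, `N[CH:3]=O`. To get there, C3-H8 forms, C8-H8 breaks and C9-C3 breaks. In the drawn structures C8-C6 rises to a triple bond, C1-C6 drops to a single bond and C9-C1 rises to a double bond. The reacting atoms C3, H8, C8, C6, C1 and C9 make up a ring of six atoms at the transition state.

What would one expect from this alone? The forecaster reasoned that all the changes are coupled through the same ring, so that the path should run in one continuous stage. The forecaster judged the hydrogen's landing place on C3 to be awkward, and it thought the bond from C8 to H8 a strong one to give up. It reasoned that the stable products would speak for the reaction, so the barrier was expected to be demanding yet reachable. The forecaster argued that the hydrogen has a long way to travel, so C8-H8 should begin to stretch before C3-H8 closes. With products partly formed at the top, the transition state would be late.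

What has to be fixed before any value means something? For the energies, barriers are counted from the minimum at the reactant end of the path; unless something else is named they are given in electronic energy, in the gas phase, at B3LYP-D3(BJ)/def2-SVP. For the bonds, charges are IAO charges and bond orders are Wiberg bond orders in the IAO basis.

Where do the three bonds of the drawing stand at a point near the reactant end? In the calculation, at 25% of the stretch of the path in which the bonds change the electronic energy at B3LYP-D3(BJ)/def2-SVP in the gas phase is 51.9 kcal/mol above the minimum at the reactant end of the path, with C3-H8 at 2.09 Å (bond order 0.04), C8-H8 at 1.10 Å (0.87), C9-C3 at 1.96 Å (0.70).

The next thing to look at is the hydrogen between its two carbons, and the gap between C9 and C3, at the top of the path. There, at 61% of that stretch the energy is 71.2 kcal/mol, with C3-H8 at 1.55 Å (bond order 0.33), C8-H8 at 1.26 Å (0.57), C9-C3 at 2.27 Å (0.32). Where on the path is that? The transition state comes at 61% of the stretch of the path in which the bonds change. Which of the three bonds has gone how far there? At the transition state, C8-H8 and C3-H8 are about equally far along, and C9-C3 is further along than C3-H8 at the transition state.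

How high is the climb as a whole? The path's own level yields a 71.2 kcal/mol barrier in electronic energy above the minimum at the reactant end of the path at B3LYP-D3(BJ)/def2-SVP in the gas phase. A second level on the same geometry returns an 80.2 kcal/mol barrier in electronic energy above the minimum at the reactant end of the path at ωB97M-V/def2-TZVP//B3LYP-D3(BJ)/def2-SVP in the gas phase.

Now the forecast can be held against all this. On the height: the blind forecast of 47.0 kcal/mol for the barrier in electronic energy above the minimum at the reactant end of the path at B3LYP-D3(BJ)/def2-SVP in the gas phase lies 24.2 kcal/mol under the calculated value. The blind forecast that the path would run in one stage holds: along the path the bonds change in one stage. As for the place of the saddle point, the forecast that the transition state would be late does not hold: judged by how far the bond changes have come, the transition state is central. That leaves the sequence of the two bonds to hydrogen, where the forecast that C8-H8 would change before C3-H8 along the path stays open: the calculation does not settle it.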